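`Cl/[CH:5]=[CH:9]/[CH:2]=[CH2:7].O=C[C:4](F)=[CH2:6]`

The bonds I have to make are C7-C6 and C5-C4, going from left to right in `Cl/[CH:5]=[CH:9]/[CH:2]=[CH2:7].O=C[C:4](F)=[CH2:6]>>O=C[C@@:4]1(F)[C@H:5](Cl)[CH:9]=[CH:2][CH2:7][CH2:6]1`. Nothing breaks outright: C9-C5 drops to a single bond, C7-C2 drops to a single bond, C6-C4 drops to a single bond, and C2-C9 rises to a double bond. As drawn, from left to right, this step is a Diels-Alder reaction. Chlorine stays on C5, fluorine and the formyl group stay on C4, and the product closes a six-membered ring through those two carbons.

As a synthetic chemist I want a figure for the barrier, and any figure in a paper belongs to some level of theory. Here the saddle point and the minima on both sides were optimised at B3LYP-D3(BJ)/def2-SVP, and every other level below is a single point on those geometries. At that saddle point the reacting atoms form a ring of six atoms, in the exo arrangement and s-cis at the carbonyl group on C4. How high is the barrier at each level? How far does it differ from the figure at the level of the geometry? And what does each level give for the reaction energy?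

Unless the sentence names something else, read every energy as electronic energy at B3LYP-D3(BJ)/def2-SVP in the gas phase and every barrier as measured from the separated molecules. The calculation starts from a 10.1 kcal/mol barrier at B3LYP-D3(BJ)/def2-SVP in the gas phase, in electronic energy, above the separated molecules. For the whole reaction it has a reaction energy of -45.1 kcal/mol at B3LYP-D3(BJ)/def2-SVP in the gas phase, in electronic energy, between the separate, relaxed molecules of the two sides.

The first single point keeps the basis set of the geometry and swaps the functional, and the result is an 8.5 kcal/mol barrier at PBE0-D3(BJ)/def2-SVP//B3LYP-D3(BJ)/def2-SVP in the gas phase, in electronic energy, above the separated molecules. Set against B3LYP-D3(BJ)/def2-SVP, PBE0-D3(BJ)/def2-SVP//B3LYP-D3(BJ)/def2-SVP lowers the barrier, counted from the separated molecules, by 1.6 kcal/mol; both barriers are in electronic energy in the gas phase. Beside that barrier stands a reaction energy of -54.4 kcal/mol at PBE0-D3(BJ)/def2-SVP//B3LYP-D3(BJ)/def2-SVP in the gas phase, in electronic energy, between the separate, relaxed molecules of the two sides.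

The next two levels share one functional and differ in basis set. The first of the pair comes to a 14.0 kcal/mol barrier at M06-2X/6-31G(d)//B3LYP-D3(BJ)/def2-SVP in the gas phase, in electronic energy, above the separated molecules. Set against B3LYP-D3(BJ)/def2-SVP, M06-2X/6-31G(d)//B3LYP-D3(BJ)/def2-SVP raises the barrier, counted from the separated molecules, by 3.9 kcal/mol; both barriers are in electronic energy in the gas phase. Over the whole reaction this pairs with a reaction energy of -51.7 kcal/mol at M06-2X/6-31G(d)//B3LYP-D3(BJ)/def2-SVP in the gas phase, in electronic energy, between the separate, relaxed molecules of the two sides. The second of the pair comes to a 16.6 kcal/mol barrier at M06-2X/def2-TZVP//B3LYP-D3(BJ)/def2-SVP in the gas phase, in electronic energy, above the separated molecules. Set against B3LYP-D3(BJ)/def2-SVP, M06-2X/def2-TZVP//B3LYP-D3(BJ)/def2-SVP raises the barrier, counted from the separated molecules, by 6.5 kcal/mol; both barriers are in electronic energy in the gas phase. For the reaction itself there is a reaction energy of -45.5 kcal/mol at M06-2X/def2-TZVP//B3LYP-D3(BJ)/def2-SVP in the gas phase, in electronic energy, between the separate, relaxed molecules of the two sides.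

The last two levels are again one functional on two basis sets. The first of these returns a 16.4 kcal/mol barrier at ωB97X-D/6-311+G(d,p)//B3LYP-D3(BJ)/def2-SVP in the gas phase, in electronic energy, above the separated molecules. Set against B3LYP-D3(BJ)/def2-SVP, ωB97X-D/6-311+G(d,p)//B3LYP-D3(BJ)/def2-SVP raises the barrier, counted from the separated molecules, by 6.3 kcal/mol; both barriers are in electronic energy in the gas phase. Its figure for the whole reaction is a reaction energy of -47.8 kcal/mol at ωB97X-D/6-311+G(d,p)//B3LYP-D3(BJ)/def2-SVP in the gas phase, in electronic energy, between the separate, relaxed molecules of the two sides. The second returns an 18.2 kcal/mol barrier at ωB97X-D/def2-TZVP//B3LYP-D3(BJ)/def2-SVP in the gas phase, in electronic energy, above the separated molecules. Set against B3LYP-D3(BJ)/def2-SVP, ωB97X-D/def2-TZVP//B3LYP-D3(BJ)/def2-SVP raises the barrier, counted from the separated molecules, by 8.1 kcal/mol; both barriers are in electronic energy in the gas phase. With it comes a reaction energy of -44.8 kcal/mol at ωB97X-D/def2-TZVP//B3LYP-D3(BJ)/def2-SVP in the gas phase, in electronic energy, between the separate, relaxed molecules of the two sides.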